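Let us start with what is on the board and put up no numbers yet. Here is the reaction as drawn for one member of the series: `CC(C)[CH2:7][c:2]1[n:4][o:1][c:5](=O)[o:8]1>>CC(C)[CH2:7][N:4]=[C:2]=[O:8].O=[C:5]=[O:1]`. The starting molecule is `CC(C)[CH2:7][c:2]1[n:4][o:1][c:5](=O)[o:8]1`, a ring of five atoms. Walking round it, we go from C2 to N4, on to O1, then to C5, and through O8 back to C2. C5 carries a carbonyl oxygen outside the ring, and C2 carries the one substituent, joined through the methylene carbon C7. The two products are `CC(C)CN=C=O` and `O=C=O`.

Comparing the two sides, we count one bond that forms and three that break. C7-N4 forms, which places the methylene carbon on nitrogen. C7-C2 breaks, N4-O1 breaks and C5-O8 breaks. C2-O8 rises to a double bond, and O1-C5 rises to a double bond. All four members share this bookkeeping, and each of them gives the same small molecule, built from C5, O1 and the carbonyl oxygen.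

What differs, then? Every member has C7 as a methylene carbon, and the variation begins on C7 itself, one atom out from the ring. The ethyl member, `C[CH2:7][c:2]1[n:4][o:1][c:5](=O)[o:8]1`, has one further carbon on C7. The propyl member, `CC[CH2:7][c:2]1[n:4][o:1][c:5](=O)[o:8]1`, has a straight chain of two further carbons there. The isobutyl member, drawn above, has a carbon on C7 that branches into two further carbons. The (trimethylsilyl)methyl member, `C[Si](C)(C)[CH2:7][c:2]1[n:4][o:1][c:5](=O)[o:8]1`, has a silicon atom on C7, and that silicon bears three methyl groups. We can group them on the board: three members with carbon on C7 and one with silicon; among the three, two straight chains and one branched chain.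

Three questions stand open. How high is the climb from the ring to the saddle point? Which other quantity varies from one member to the next? And how far have the four bonds come at the saddle point?

We agree on a convention for the energies: energies are given in electronic energy at ωB97M-V/def2-TZVP//B3LYP-D3(BJ)/def2-SVP in the gas phase, unless something else is named, and a barrier is counted from the reactant at its lowest located minimum. We start with the isobutyl and the ethyl member: the barrier in electronic energy above the reactant at its lowest located minimum at ωB97M-V/def2-TZVP//B3LYP-D3(BJ)/def2-SVP in the gas phase for the isobutyl member, 42.9 kcal/mol, and that for the ethyl member, 42.1 kcal/mol, are about the same. The second pair on the board is the propyl and the (trimethylsilyl)methyl member: the barrier in electronic energy above the reactant at its lowest located minimum at ωB97M-V/def2-TZVP//B3LYP-D3(BJ)/def2-SVP in the gas phase for the (trimethylsilyl)methyl member, 41.8 kcal/mol, is lower than that for the propyl member, 43.2 kcal/mol. The spread comes to a range of 1.4 kcal/mol between the lowest and the highest value of the barrier in electronic energy above the reactant at its lowest located minimum at ωB97M-V/def2-TZVP//B3LYP-D3(BJ)/def2-SVP in the gas phase in the series.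

Now we look for a second quantity, one at a time. The energy of the whole reaction, from the ring to the two separate products, is the next entry. In rising order of the reaction energy in electronic energy between the separate, relaxed molecules of the two sides at ωB97M-V/def2-TZVP//B3LYP-D3(BJ)/def2-SVP in the gas phase: the ethyl member, -35.7 kcal/mol, and the propyl member, -35.6 kcal/mol, and the isobutyl member, -35.5 kcal/mol, about the same; the (trimethylsilyl)methyl member, -30.7 kcal/mol.

The remaining questions concern the saddle point itself, and they need a second convention: bond orders are Wiberg bond orders in the IAO basis and charges are IAO charges, at B3LYP-D3(BJ)/def2-SVP. Where does the saddle point lie along the path? The transition state is central in all four members.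

C7 bears the group that varies. What charge does it carry at the saddle point? In rising order of the charge on C7 at the transition state: the (trimethylsilyl)methyl member, -0.51 e; the isobutyl member, -0.23 e, and the propyl member, -0.23 e, and the ethyl member, -0.22 e, about the same. We also want the two atoms between which C7 moves, with the propyl and the (trimethylsilyl)methyl member side by side. The ring carbon appears as C2 with a charge of 0.39 e at the transition state of the propyl member, next to C2 with a charge of 0.40 e at the transition state of the (trimethylsilyl)methyl member. On the nitrogen side we write N4 with a charge of -0.15 e at the transition state of the propyl member, next to N4 with a charge of -0.15 e at the transition state of the (trimethylsilyl)methyl member.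

Then the distances. How far apart are the atoms of the four changing bonds? From the optimised structures we write down 2.19 Å for C7-N4 and 1.57 Å for C7-C2 and 1.94 Å for N4-O1 and 2.19 Å for C5-O8 at the transition state of the isobutyl member. Beneath it go 2.21 Å for C7-N4 and 1.57 Å for C7-C2 and 1.93 Å for N4-O1 and 2.20 Å for C5-O8 at the transition state of the ethyl member and 2.19 Å for C7-N4 and 1.57 Å for C7-C2 and 1.94 Å for N4-O1 and 2.20 Å for C5-O8 at the transition state of the propyl member. A fourth line carries 2.19 Å for C7-N4 and 1.55 Å for C7-C2 and 1.95 Å for N4-O1 and 2.16 Å for C5-O8 at the transition state of the (trimethylsilyl)methyl member.

Distances between different kinds of atoms are hard to compare by eye, and we ask about progress pair by pair. For the member with silicon, how do the two bonds at C7 stand to each other? C7-C2 and C7-N4 are about equally far along at the transition state of the (trimethylsilyl)methyl member. How does the ring bond C5-O8 stand against C7-N4 in that member? C5-O8 is further along than C7-N4 at the transition state of the (trimethylsilyl)methyl member. For the branched chain, we set N4-O1 against C7-C2. At the transition state of the isobutyl member, C7-C2 is less advanced than N4-O1. For the straight chains, we take one pair each. In the propyl member, the pair is C5-O8 and C7-C2: C5-O8 is further along than C7-C2 at the transition state of the propyl member. In the ethyl member, the pair is N4-O1 and C7-N4: N4-O1 is further along than C7-N4 at the transition state of the ethyl member.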